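Notes to self, one step, one saddle point, several levels. Start with the reactant, `N#CC[C@@H:4]1[C:6](=O)[CH:1]=[C:7]1Cl`. The ring as drawn has four atoms. C4 carries a hydrogen and a cyanomethyl group and is bonded to C6 and C7. C6 is the carbonyl carbon, C7 carries the chlorine, and C1 is the ring carbon with a hydrogen, double-bonded to C7.

The whole step as drawn: `N#CC[C@@H:4]1[C:6](=O)[CH:1]=[C:7]1Cl>>N#CC/[CH:4]=[C:7](/Cl)[CH:1]=[C:6]=O`. Reading across the arrow, C6-C4 breaks, C7-C4 rises to a double bond, C6-C1 rises to a double bond and C1-C7 drops to a single bond. The chlorine stays on C7, and the cyanomethyl group stays on C4, now in an open chain. The step drawn here, read from left to right, is an electrocyclic ring opening of a cyclobutenone to a vinylketene.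

The saddle point and the minima on both sides were optimised at B3LYP-D3(BJ)/def2-SVP, and every other level in these notes is a single point on those geometries. How high is the barrier of this step, and how far does that number differ from level to level? What does the reaction energy come to at each of them?

For the bookkeeping: energies are given in electronic energy at B3LYP-D3(BJ)/def2-SVP in the gas phase, unless something else is named, and a barrier is counted from the reactant at its lowest located minimum.

Start with the level of the geometry itself, where the calculation gives a barrier in electronic energy above the reactant at its lowest located minimum at B3LYP-D3(BJ)/def2-SVP in the gas phase that comes to 26.4 kcal/mol. Next comes a barrier in electronic energy above the reactant at its lowest located minimum at B3LYP/def2-SVP//B3LYP-D3(BJ)/def2-SVP in the gas phase that comes to 26.5 kcal/mol. Another level on those geometries brings a barrier in electronic energy above the reactant at its lowest located minimum at PBE0-D3(BJ)/def2-SVP//B3LYP-D3(BJ)/def2-SVP in the gas phase that comes to 29.5 kcal/mol. Then the notes get a barrier in electronic energy above the reactant at its lowest located minimum at ωB97X-D/def2-SVP//B3LYP-D3(BJ)/def2-SVP in the gas phase that comes to 31.7 kcal/mol. With the next basis set, on those geometries, the notes get a barrier in electronic energy above the reactant at its lowest located minimum at ωB97X-D/def2-TZVP//B3LYP-D3(BJ)/def2-SVP in the gas phase that comes to 30.0 kcal/mol. The remaining entry is a barrier in electronic energy above the reactant at its lowest located minimum at M06-2X/6-31G(d)//B3LYP-D3(BJ)/def2-SVP in the gas phase that comes to 29.9 kcal/mol.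

Now the two ends of the step, in the same order of levels. The opening pair of entries has a reaction energy of -2.7 kcal/mol in electronic energy between the separate, relaxed molecules of the two sides at B3LYP-D3(BJ)/def2-SVP in the gas phase and a reaction energy of -2.4 kcal/mol in electronic energy between the separate, relaxed molecules of the two sides at B3LYP/def2-SVP//B3LYP-D3(BJ)/def2-SVP in the gas phase. Next come a reaction energy of 2.2 kcal/mol in electronic energy between the separate, relaxed molecules of the two sides at PBE0-D3(BJ)/def2-SVP//B3LYP-D3(BJ)/def2-SVP in the gas phase and a reaction energy of 2.0 kcal/mol in electronic energy between the separate, relaxed molecules of the two sides at ωB97X-D/def2-SVP//B3LYP-D3(BJ)/def2-SVP in the gas phase. The remaining two levels give a reaction energy of 0.1 kcal/mol in electronic energy between the separate, relaxed molecules of the two sides at ωB97X-D/def2-TZVP//B3LYP-D3(BJ)/def2-SVP in the gas phase and a reaction energy of 0.1 kcal/mol in electronic energy between the separate, relaxed molecules of the two sides at M06-2X/6-31G(d)//B3LYP-D3(BJ)/def2-SVP in the gas phase.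

On to the shifts, each level set against the geometry's own, again in the same order. For the dispersion term, at B3LYP-D3(BJ)/def2-SVP, in electronic energy, the D3(BJ) dispersion term moves the barrier, counted from the reactant at its lowest located minimum, by 0.2 kcal/mol, which counts as about the same. Next, going from B3LYP-D3(BJ)/def2-SVP to PBE0-D3(BJ)/def2-SVP//B3LYP-D3(BJ)/def2-SVP, in electronic energy in the gas phase, raises the barrier, counted from the reactant at its lowest located minimum, by 3.1 kcal/mol. Then, going from B3LYP-D3(BJ)/def2-SVP to ωB97X-D/def2-SVP//B3LYP-D3(BJ)/def2-SVP, in electronic energy in the gas phase, raises the barrier, counted from the reactant at its lowest located minimum, by 5.4 kcal/mol. With the next basis set, going from B3LYP-D3(BJ)/def2-SVP to ωB97X-D/def2-TZVP//B3LYP-D3(BJ)/def2-SVP, in electronic energy in the gas phase, raises the barrier, counted from the reactant at its lowest located minimum, by 3.6 kcal/mol. Finally, going from B3LYP-D3(BJ)/def2-SVP to M06-2X/6-31G(d)//B3LYP-D3(BJ)/def2-SVP, in electronic energy in the gas phase, raises the barrier, counted from the reactant at its lowest located minimum, by 3.5 kcal/mol.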